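`CCC[CH2:4][OH:3].FC(F)[C:8](c1ccco1)=[O:5]`

Two bonds have to form, H4-C8 and H3-O5, and two have to break, H4-C4 and O3-H3, in `CCC[CH2:4][OH:3].FC(F)[C:8](c1ccco1)=[O:5]>>CCC[CH:4]=[O:3].FC(F)[C@@H:8](c1ccco1)[OH:5]`. H4 leaves C4, the carbon of the alcohol that carries O3, and arrives at C8, the carbonyl carbon that carries the furan ring and the difluoromethyl group. H3 passes from O3 to O5. C4-O3 rises to a double bond and C8-O5 drops to a single bond: the alcohol ends as the aldehyde `CCCC=O`, and the ketone ends as the alcohol `[OH:5][C@H:8](c1ccco1)C(F)F`, in which C8 is drawn as a stereocentre. The step drawn here, read from left to right, is an uncatalysed transfer of two hydrogens from an alcohol to a carbonyl group.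

How high is the saddle point that connects the two ends of this step? Does one number describe it, or does the height depend on the kind of energy quoted? And on which side of zero does the step end?

An energy needs a convention before it can be quoted. Here the level is ωB97M-V/def2-TZVP//B3LYP-D3(BJ)/def2-SVP in the gas phase, energies are told in electronic energy and a barrier is measured from the separated molecules, save where something else is named. On that footing the step has a 26.1 kcal/mol barrier at ωB97M-V/def2-TZVP//B3LYP-D3(BJ)/def2-SVP in the gas phase, in electronic energy, above the separated molecules. This number is the starting point of a ladder of quantities, each built on the same saddle point and the same separated molecules. The first rung brings in the vibrational zero-point term. The step then has a 22.7 kcal/mol barrier at ωB97M-V/def2-TZVP//B3LYP-D3(BJ)/def2-SVP in the gas phase, in electronic energy with zero-point energy, above the separated molecules. Enthalpy comes next, with a 22.0 kcal/mol barrier at ωB97M-V/def2-TZVP//B3LYP-D3(BJ)/def2-SVP in the gas phase, in enthalpy, above the separated molecules.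

The free energy of activation is the Gibbs energy of the saddle point minus that of the reactants in their standard state, the quantity that transition state theory places in the exponent of the rate constant. The harmonic treatment of the vibrations yields a 35.9 kcal/mol barrier at ωB97M-V/def2-TZVP//B3LYP-D3(BJ)/def2-SVP in the gas phase, in free energy (harmonic, 1 atm), above the separated molecules. Changing the standard state to molar concentration yields a 34.0 kcal/mol barrier at ωB97M-V/def2-TZVP//B3LYP-D3(BJ)/def2-SVP in the gas phase, in free energy (harmonic, 1 M), above the separated molecules. The low modes are a further choice, and the treatment after Grimme yields a 36.8 kcal/mol barrier at ωB97M-V/def2-TZVP//B3LYP-D3(BJ)/def2-SVP in the gas phase, in free energy (low modes after Grimme, 1 atm), above the separated molecules. On the molar standard state, that treatment yields a 34.9 kcal/mol barrier at ωB97M-V/def2-TZVP//B3LYP-D3(BJ)/def2-SVP in the gas phase, in free energy (low modes after Grimme, 1 M), above the separated molecules. Each of these numbers belongs to one and the same saddle point.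

There remains the question of where the step leads. The step has a -4.4 kcal/mol reaction energy at ωB97M-V/def2-TZVP//B3LYP-D3(BJ)/def2-SVP in the gas phase, in electronic energy, between the minima at the two ends of the path. The path also shows a -2.0 kcal/mol reaction energy at B3LYP-D3(BJ)/def2-SVP in the gas phase, in electronic energy, between the minima at the two ends of the path.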